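What barrier do I write down for this step, and what do I allow for on the next step of its kind?

Let us begin with what the drawing gives us: `[C-:1]([OH:3])=[NH2+:8].CC[CH3:6]>>CC[CH2:6][CH:1]([OH:3])[NH2:8]`. Steps of two public data sets, computed anew, with the same pattern of forming, breaking and order-changing bonds between the same elements make up its class.

Now look at the reacting atoms. C1 bears two groups: a hydroxyl group through O3, and a nitrogen, N8, that carries two hydrogens and is joined to C1 by a double bond. C1 has no other neighbour and no hydrogen of its own. The drawing puts a formal negative charge on C1 and a formal positive charge on N8. The other molecule is propane, a chain of three carbons. C6 is one of its two end carbons: it carries H6 and two further hydrogens, and its one carbon neighbour is the central methylene group of the chain.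

Which bonds change? H6 stands on C6 in propane and on C1 in the product: C6-H6 breaks and C1-H6 forms. C6 is joined to C1 in the product, and C1-C6 forms in the same step. C1-N8 drops to a single bond. Both formal charges are gone from the product. The hydroxyl group stays on C1, drawn with a single bond on both sides of the arrow. At the saddle point C1, H6 and C6 make up a three-membered ring, and O3 and N8 stand outside that ring.

The product has a new chain of four carbons, and its end carbon, C1, now bears four neighbours: the former H6, C6, O3 and N8, the last as an amino group.

Both barriers are electronic energies in the gas phase, counted from the separated molecules, on geometries from B3LYP-D3(BJ)/def2-SVP. At B3LYP/def2-SVP this step's barrier is 46.2 kcal/mol, at B3LYP-D3(BJ)/def2-SVP 42.1 kcal/mol: a move by -4.1 kcal/mol. The class's own record, 48 steps computed alike: a median move of -4.5 kcal/mol, eight of ten from -6.2 kcal/mol to -3.6 kcal/mol: this step lies inside that span. In eight of ten or more of these steps the class's median, added to the barrier at B3LYP/def2-SVP, gave the barrier at B3LYP-D3(BJ)/def2-SVP to within 1.7 kcal/mol: on a next step of the class computed alike allow for that much. For this step the sum is 41.7 kcal/mol and the barrier at B3LYP-D3(BJ)/def2-SVP 42.1 kcal/mol: 0.4 kcal/mol apart, within the allowance; with nothing added the two barriers lie 4.1 kcal/mol apart; this step is one of the 48 steps counted.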